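Let us put the step on the board and read it slowly: `O=c1o[cH:7][c:4](C(F)(F)F)[cH:9][cH:3]1.CO[C:6]#[C:1]C>>CO[C:6]1=[C:1](C)[C@@H:3]2C(=O)O[C@H:7]1[C:4](C(F)(F)F)=[CH:9]2`. On seeing these structures the forecaster thought of the ring as a four-carbon diene with C3 and C7 as its termini and of the triple bond as a two-carbon partner through C1 and C6. The step drawn here, read from left to right, is a Diels-Alder reaction of a 2-pyrone with an alkyne. Partner A is `O=c1[cH:3][cH:9][c:4](C(F)(F)F)[cH:7]o1`, which bears C3, C4, C7 and C9, and partner B is `C[C:1]#[C:6]OC`, which bears C1 and C6.

We start with what the drawing alone gives us. In the ring of partner A the carbonyl carbon carries C3 on one side and the ring oxygen on the other, and that oxygen is joined to C7. C4 bears the trifluoromethyl group and sits between C7 and C9. Partner B has the methoxy group on C6 and the methyl group on C1. Two bonds form, C3-C1 and C7-C6, and the carbonyl carbon with the ring oxygen remains as a bridge between C3 and C7.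

Now we follow the forecaster's thinking. The forecaster reasoned that partner A would be an electron-poor diene because the ring carbonyl and the trifluoromethyl group on C4 would pull density out of it. The forecaster reasoned that partner B would be electron-rich because the methoxy oxygen would donate into the triple bond and build density on C1. The forecaster expected the nucleophilic C1 to bond to C3 ahead of the other pair, with C3-C1 clearly the shorter contact at the transition state. C6 and C7 were expected to match each other poorly, with positive character on C6 and the ring oxygen next to C7. C7-C6 should lag and stay long until the ring closes. A length for each contact was guessed from this reasoning. The forecaster judged that an alkyne would be a poorer partner than an alkene and that the ring would give up part of its stabilization. It reasoned that the mismatch between the partners would pull the cost down again. The forecaster inferred one figure for the barrier from that balance. The forecaster concluded that the transition state would be central.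

Now we go to the calculation, and we take the height of the climb with a convention for it: the level is M06-2X/def2-TZVP//B3LYP-D3(BJ)/def2-SVP in the gas phase and the energies are given in electronic energy, unless something else is named; a barrier is counted from the separated molecules. With the saddle point and the minima on both sides kept as optimised at B3LYP-D3(BJ)/def2-SVP, the barrier in electronic energy above the separated molecules in the gas phase comes to 16.3 kcal/mol at B3LYP-D3(BJ)/def2-SVP, 15.1 kcal/mol at B3LYP-D3(BJ)/6-31G(d), 14.4 kcal/mol at PBE0-D3(BJ)/def2-SVP, 24.6 kcal/mol at ωB97X-D/def2-TZVP and 23.7 kcal/mol at M06-2X/def2-TZVP. The blind forecast of 21.0 kcal/mol for the barrier in electronic energy above the separated molecules at M06-2X/def2-TZVP//B3LYP-D3(BJ)/def2-SVP in the gas phase lies 2.7 kcal/mol under the calculated value.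

We can also split the climb into what each partner pays and what the two get back. The 20.9 kcal/mol of electronic energy to distort partner A, the 14.8 kcal/mol of electronic energy to distort partner B and the electronic interaction energy of -19.4 kcal/mol between them add up to the barrier of 16.3 kcal/mol in electronic energy above the separated molecules at B3LYP-D3(BJ)/def2-SVP in the gas phase. Over the whole step, from the partners to the product, the calculation has a -40.2 kcal/mol reaction energy in electronic energy between the separate, relaxed molecules of the two sides at M06-2X/def2-TZVP//B3LYP-D3(BJ)/def2-SVP in the gas phase.

Let us draw the saddle point itself, which carries a single imaginary frequency of 446i cm-1. Take one contact: the optimised structure has C3-C1 measuring 2.79 Å at the transition state. The forecast of 2.15 Å for C3-C1 is 0.64 Å shorter than the calculated value. Now the other contact, where we find C7-C6 measuring 1.89 Å. The forecast of 2.42 Å for C7-C6 is 0.53 Å longer than the calculated value. For scale, we write beside them C3-C1 measuring 1.55 Å at the product end of the path and C7-C6 measuring 1.52 Å.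

One more convention goes on the board: bond orders are Wiberg bond orders in the IAO basis and charges are IAO charges, at B3LYP-D3(BJ)/def2-SVP. How far have the bonds come on the way to the product? The bond order of C7-C6 at the transition state, 0.48, is larger than that of C3-C1, 0.18. Counted as progress, C3-C1 has made 19% of its change in bond order at the transition state and C7-C6 has made 50% of its change in bond order. The forecast that C3-C1 would form ahead of C7-C6 and be the shorter contact does not hold. The two forming bonds have made 35% of their change in bond order on average. We also write down a synchronicity of 0.55 at the transition state. Now the look of the saddle point as a whole. The blind forecast that the transition state would be central does not hold: the saddle point is early.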